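Start with what sits on the reacting atoms. The reaction as drawn is `C/[CH:1]=[CH:4]/[CH:6]=[CH:5]/Cl.Brc1ccc(C[CH:7]=[O:8])cc1>>C[C@@H:1]1[CH:4]=[CH:6][C@H:5](Cl)[O:8][C@@H:7]1Cc1ccc(Br)cc1`. C1 carries a methyl group and C5 carries a chlorine, and these two carbons are the ends of the diene chain. C7 is the aldehyde carbon; it carries a methylene linked to a bromophenyl ring, and its oxygen is O8. As drawn, from left to right, this step is a hetero-Diels-Alder reaction of a diene with a heterodienophile. Two bonds form, C1-C7 and C5-O8. C4-C6 rises to a double bond. C1-C4, C6-C5 and C7-O8 each drop to a single bond. The product holds a ring of six atoms with one oxygen in it, and C5 ends up bearing both the chlorine and that oxygen. The transition state is endo, with the reacting atoms in a ring of six atoms.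

The forecaster reasoned that the strong and polarised carbon-oxygen double bond would make the aldehyde a poor partner. It reasoned that the chlorine would draw electron density out of the diene. The methyl group was thought to give only a little donation. The forecaster judged that neither end of the diene would be strongly activated. The forecaster assumed that the benzyl group on the aldehyde would act as a spectator. The forecaster concluded that a thermal reaction with no catalyst would face a high barrier.

For the overall energy, the forecaster pictured a carbon-carbon double bond and a carbon-oxygen double bond traded for a carbon-carbon single bond and a carbon-oxygen single bond. It reasoned that the strong carbonyl double bond would make the step less exothermic than an all-carbon case. It expected a small stabilising effect from the chlorine and the oxygen sharing C5. The step should then run mildly downhill.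

Now the climb itself. For the numbers, the level is ωB97M-V/def2-TZVP//B3LYP-D3(BJ)/def2-SVP in the gas phase, the energies are given in electronic energy and a barrier is counted from the separated molecules, unless something else is named. The calculation gives a barrier of 22.0 kcal/mol at ωB97M-V/def2-TZVP//B3LYP-D3(BJ)/def2-SVP in the gas phase, in electronic energy, above the separated molecules. The blind forecast of 30.0 kcal/mol for the barrier in electronic energy above the separated molecules at ωB97M-V/def2-TZVP//B3LYP-D3(BJ)/def2-SVP in the gas phase proved 8.0 kcal/mol too high.

Other levels can be laid over the same structures. Keeping the structures of the saddle point and of the minima on both sides as B3LYP-D3(BJ)/def2-SVP gave them, the barrier in electronic energy above the separated molecules in the gas phase is 15.9 kcal/mol at B3LYP-D3(BJ)/def2-SVP, 15.8 kcal/mol at B3LYP-D3(BJ)/6-31G(d), 17.9 kcal/mol at PBE0-D3(BJ)/def2-TZVP, 19.2 kcal/mol at ωB97X-D/def2-SVP and 22.0 kcal/mol at ωB97M-V/def2-TZVP. How far does each one sit from the level that made the geometries? With B3LYP-D3(BJ)/def2-SVP as the reference, B3LYP-D3(BJ)/6-31G(d)//B3LYP-D3(BJ)/def2-SVP moves the barrier, counted from the separated molecules, by no more than 0.1 kcal/mol, in electronic energy in the gas phase: the two values count as about the same. Next, with B3LYP-D3(BJ)/def2-SVP as the reference, PBE0-D3(BJ)/def2-TZVP//B3LYP-D3(BJ)/def2-SVP gives a barrier, counted from the separated molecules, that is 2.0 kcal/mol higher, in electronic energy in the gas phase. Then, with B3LYP-D3(BJ)/def2-SVP as the reference, ωB97X-D/def2-SVP//B3LYP-D3(BJ)/def2-SVP gives a barrier, counted from the separated molecules, that is 3.3 kcal/mol higher, in electronic energy in the gas phase.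

Solvent comes last, as two solvents in two continuum models each. At B3LYP-D3(BJ)/def2-SVP, in electronic energy, a conductor-like polarizable continuum model of toluene in place of the gas phase raises the barrier, counted from the separated molecules, by 1.5 kcal/mol, and at B3LYP-D3(BJ)/def2-SVP, in electronic energy, the SMD (solvation model based on density) continuum model of toluene in place of the gas phase raises the barrier, counted from the separated molecules, by 2.5 kcal/mol. Likewise, at B3LYP-D3(BJ)/def2-SVP, in electronic energy, a conductor-like polarizable continuum model of acetonitrile in place of the gas phase raises the barrier, counted from the separated molecules, by 2.7 kcal/mol, and at B3LYP-D3(BJ)/def2-SVP, in electronic energy, the SMD (solvation model based on density) continuum model of acetonitrile in place of the gas phase raises the barrier, counted from the separated molecules, by 3.2 kcal/mol.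

Now to where the step leads. The step ends on a reaction energy of -17.2 kcal/mol at ωB97M-V/def2-TZVP//B3LYP-D3(BJ)/def2-SVP in the gas phase, in electronic energy, between the minima at the two ends of the path. It shows a reaction energy of -15.4 kcal/mol at B3LYP-D3(BJ)/def2-SVP in the gas phase, in electronic energy, between the minima at the two ends of the path. It also shows a reaction energy of -27.6 kcal/mol at ωB97M-V/def2-TZVP//B3LYP-D3(BJ)/def2-SVP in the gas phase, in electronic energy, between the separate, relaxed molecules of the two sides. The blind forecast of -12.0 kcal/mol for the reaction energy in electronic energy between the separate, relaxed molecules of the two sides at ωB97M-V/def2-TZVP//B3LYP-D3(BJ)/def2-SVP in the gas phase proved 15.6 kcal/mol too high.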